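`C/[CH:6]=[CH:1]/[CH:3]=[CH2:4].O=[N+]([O-])/[CH:8]=[CH:2]/C(F)(F)F`

We begin with the groups on the reacting carbons: a methyl group sits on C6, C4 is a bare methylene end, a nitro group sits on C8 and a trifluoromethyl group sits on C2, in the step we write on the board as `C/[CH:6]=[CH:1]/[CH:3]=[CH2:4].O=[N+]([O-])/[CH:8]=[CH:2]/C(F)(F)F>>C[C@@H:6]1[CH:1]=[CH:3][CH2:4][C@H:8]([N+](=O)[O-])[C@H:2]1C(F)(F)F`. The step drawn here, read from left to right, is a Diels-Alder reaction. Here partner A is `[CH2:4]=[CH:3]/[CH:1]=[CH:6]/C`, which bears C1, C3, C4 and C6, and partner B is `O=[N+]([O-])/[CH:8]=[CH:2]/C(F)(F)F`, which bears C2 and C8.

Let us read the drawing slowly. C4-C8 forms and C6-C2 forms, and these new bonds close a ring of six atoms. In the drawing, C3-C1 rises to a double bond. Meanwhile C4-C3, C1-C6 and C8-C2 each drop to a single bond.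

What would one expect from these structures alone? The forecaster reasoned that the nitro group on C8 should be the stronger acceptor. It reasoned that negative charge should collect on C8, with C2 as the carbon attacked early. The forecaster argued that the trifluoromethyl group should drain density from C2 as well. The forecaster concluded that C6-C2 should be further along than C4-C8, with C6-C2 short and C4-C8 long. The forecaster reasoned that the loss of entropy should push the barrier up. It reasoned that C4 should favour the other carbon of the pair, so the pairing with C8 should add to the barrier too.

Now we go to the saddle point, which is the endo one, with its reacting atoms in a ring of six atoms. The optimised structure has C4-C8 at 2.24 Å and C6-C2 at 2.32 Å at the transition state. The forecast of 2.60 Å for C4-C8 proved 0.36 Å too long. On the distance at C6, the forecast of 2.15 Å for C6-C2 proved 0.17 Å too short.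

How far has each bond come? Here by bond order is meant the Wiberg bond order in the IAO basis, by charge the IAO charge, at B3LYP-D3(BJ)/def2-SVP. The bond order of C4-C8 at the transition state, 0.33, and that of C6-C2, 0.33, are about the same. Along the old carbon chains we read a bond order of 1.37 for C3-C1 at the transition state and a bond order of 1.46 for C8-C2. In terms of progress, C4-C8 stands at 31% of its change in bond order, and C6-C2 stands at 33% of its change in bond order. The blind forecast that C6-C2 would be further along than C4-C8 at the transition state does not hold: at the transition state, C6-C2 and C4-C8 are about equally far along. The saddle point is early, and the two forming bonds have made 32% of their change in bond order on average at the transition state. The path has a single stage.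

Which partner gives up electrons? The gap from the HOMO of partner A to the LUMO of partner B at B3LYP-D3(BJ)/def2-SVP, 2.9 eV, is smaller than the gap from the HOMO of partner B to the LUMO of partner A at B3LYP-D3(BJ)/def2-SVP, 7.9 eV. At the saddle point, partner A has given up 0.21 e of charge at the transition state, and partner B has taken up 0.21 e of charge at the transition state.

Before we talk about energies, we fix our convention: unless something else is named, barriers are counted from the separated molecules and given in free energy (low modes after Grimme, 1 atm), in the gas phase, at ωB97M-V/def2-TZVP//B3LYP-D3(BJ)/def2-SVP. What does it cost to bend each partner into shape? The electronic distortion energy of partner B at B3LYP-D3(BJ)/def2-SVP in the gas phase, 13.1 kcal/mol, is smaller than that of partner A, 17.8 kcal/mol. Against that cost stands an electronic interaction energy of -26.0 kcal/mol between the two distorted partners at the transition state at B3LYP-D3(BJ)/def2-SVP in the gas phase.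

How high is the climb? The calculation gives a barrier of 29.2 kcal/mol above the separated molecules, in free energy (low modes after Grimme, 1 atm) at ωB97M-V/def2-TZVP//B3LYP-D3(BJ)/def2-SVP in the gas phase. The blind forecast of 27.0 kcal/mol for the barrier in free energy (low modes after Grimme, 1 atm) above the separated molecules at ωB97M-V/def2-TZVP//B3LYP-D3(BJ)/def2-SVP in the gas phase proved 2.2 kcal/mol too low. Where does the step end? It ends with a -31.2 kcal/mol reaction energy between the separate, relaxed molecules of the two sides, in free energy (low modes after Grimme, 1 atm) at ωB97M-V/def2-TZVP//B3LYP-D3(BJ)/def2-SVP in the gas phase.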